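`OC[C@H:7]([C:1]#[CH:5])[O:3][CH:2]=[CH2:6]`

Six atoms carry every change in this step: at the saddle point C7, C1, C5, C6, C2 and O3 form a ring of six. The starting material `OC[C@H:7]([C:1]#[CH:5])[O:3][CH:2]=[CH2:6]` is an ether. O3 joins the carbon C7, which bears the alkyne C1-C5 and a hydroxymethyl group, to the vinyl unit C2-C6. In the drawn structures C6-C5 forms and O3-C7 breaks. Within the same step C2-O3 rises to a double bond and C7-C1 rises to a double bond, whereas C6-C2 drops to a single bond. The alkyne bond C1-C5 ends as one of the two cumulated double bonds of the product `OC[CH:7]=[C:1]=[CH:5][CH2:6][CH:2]=[O:3]`, an allene with an aldehyde at one end and the untouched hydroxymethyl group at the other.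

The saddle point and the minima on both sides were optimised at B3LYP-D3(BJ)/def2-SVP; every other level enters as a single point on those geometries. Two questions remain open for a review of this case. By how much does the barrier differ when the energy is taken at another level? And what values result?

As for the convention, barriers are counted from the reactant at its lowest located minimum; unless something else is named they are given in electronic energy, in the gas phase, at B3LYP-D3(BJ)/def2-SVP.

The shifts come before the values, and the level that shares the basis set of the geometries opens the series: going from B3LYP-D3(BJ)/def2-SVP to B3LYP/def2-SVP//B3LYP-D3(BJ)/def2-SVP, in electronic energy in the gas phase, raises the barrier, counted from the reactant at its lowest located minimum, by 1.7 kcal/mol. Three levels of one further family are next, taken basis set by basis set. With the first of them, going from B3LYP-D3(BJ)/def2-SVP to M06-2X/6-31G(d)//B3LYP-D3(BJ)/def2-SVP, in electronic energy in the gas phase, raises the barrier, counted from the reactant at its lowest located minimum, by 5.9 kcal/mol. With the second, going from B3LYP-D3(BJ)/def2-SVP to M06-2X/6-311+G(d,p)//B3LYP-D3(BJ)/def2-SVP, in electronic energy in the gas phase, raises the barrier, counted from the reactant at its lowest located minimum, by 6.7 kcal/mol. With the third, going from B3LYP-D3(BJ)/def2-SVP to M06-2X/def2-TZVP//B3LYP-D3(BJ)/def2-SVP, in electronic energy in the gas phase, raises the barrier, counted from the reactant at its lowest located minimum, by 7.2 kcal/mol. For the remaining level, going from B3LYP-D3(BJ)/def2-SVP to ωB97X-D/def2-TZVP//B3LYP-D3(BJ)/def2-SVP, in electronic energy in the gas phase, raises the barrier, counted from the reactant at its lowest located minimum, by 6.0 kcal/mol.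

What these calculations show is confined to this saddle point and these six levels. For the barriers themselves, on the geometries optimised at B3LYP-D3(BJ)/def2-SVP, the saddle point's and those of the minima on both sides, the barrier in electronic energy above the reactant at its lowest located minimum in the gas phase comes to 25.8 kcal/mol at B3LYP-D3(BJ)/def2-SVP, 27.5 kcal/mol at B3LYP/def2-SVP, 32.5 kcal/mol at M06-2X/6-311+G(d,p), 31.7 kcal/mol at M06-2X/6-31G(d), 33.0 kcal/mol at M06-2X/def2-TZVP and 31.8 kcal/mol at ωB97X-D/def2-TZVP.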